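Student: Which bonds change in this step, and how hard is it: `n12c(S)n[n:5]cc1cnc2-c1cc(Cl)ccc1.C=C[CH2:3][Br:1]>>c1(-c2cccc(c2)Cl)n2c(S)n[n+:5](cc2cn1)[CH2:3]C=C.[Br-:1]`?

Tutor: Let us begin with the drawing. The substrate has two fused rings, one six-membered and one five-membered, and they share a carbon and a nitrogen. The six-membered ring holds three nitrogens, and the thiol group stands on the carbon between two of them. The chlorophenyl group stands on the five-membered ring. N5 has two ring neighbours: a nitrogen and a carbon bearing hydrogen. In the allyl bromide, C3 is a methylene carbon bonded to Br1 and to the vinyl group.

Two bonds are in play: N5-C3 forms and C3-Br1 breaks. In the product, N5 bears a formal positive charge and the bromide is an anion. The step is an SN2 attack on an alkyl halide by a pyridine-type ring nitrogen.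

Three questions are open. How long are N5-C3 and C3-Br1 at the saddle point, which partner gives up electrons, and how high does the barrier lie?

Take the lengths. For scale, the computation returns a C3-Br1 separation of 1.96 Å at the start of the path and N5-C3 measuring 1.48 Å at the end of the path. The optimised saddle point shows an N5-C3 separation of 1.88 Å and C3-Br1 at 2.59 Å at the transition state. Bond orders help here too, and for these the charges and the Wiberg bond orders come from GFN2-xTB. The same structure carries N5-C3 with a bond order of 0.43 at the saddle point and C3-Br1 with a bond order of 0.37.

Which partner gives electrons? The substrate has given up charge at the transition state, and the allyl bromide has taken up charge at the saddle point.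

That leaves the height. OrbMol v2 (a neural network potential) provided the geometries and energies. One note before the energy: energies are gas-phase free energy (298 K, 1 atm, Grimme's treatment of low modes), counted from the complex of both partners, where nothing else is named. The step comes out with a 33.9 kcal/mol barrier. A single starting conformer underlies the barrier. The potential aims to copy ωB97M-V with def2-TZVPD.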